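The substrate `c1c(-c2c(n3c(ccc(C)c3)n2)NCc2ccccc2)ncc[c:8]1[Cl:2]`: Cl2 sits on C8, a pyridine ring carbon para to the ring nitrogen. Both ring neighbours of C8 bear hydrogen only. The other substituent on the pyridine, meta to C8, is a fused bicyclic ring system, and that system carries a benzylamino group and a methyl group. Each step is an attack by an anionic nucleophile on an aromatic carbon that carries a halogen.

The partners are `c1c[c:4]([O-:6])ccc1` and `c1ccc(cc1)[S-:6]`: a phenyl ring with a formally negative oxygen, O6, and a phenyl ring with a formally negative sulfur, S6. The phenoxide member as drawn: `n1c2ccc(C)cn2c(NCc2ccccc2)c1-c1ncc[c:8](c1)[Cl:2].c1cc[c:4]([O-:6])cc1>>c1c(cn2c(nc(c2NCc2ccccc2)-c2ncc[c:8](c2)[O:6][c:4]2ccccc2)c1)C.[Cl-:2]`. C8-O6 forms, C8-Cl2 breaks, and chloride leaves. The thiophenolate member as drawn: `c12nc(-c3ncc[c:8]([Cl:2])c3)c(NCc3ccccc3)n2cc(C)cc1.c1cccc(c1)[S-:6]>>Cc1ccc2n(c1)c(c(-c1c[c:8](ccn1)[S:6]c1ccccc1)n2)NCc1ccccc1.[Cl-:2]`. C8-S6 forms and C8-Cl2 breaks. The one change is the atom that bonds to C8: oxygen in one member, sulfur in the other. The substrate is identical in both.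

What should that swap do to the barrier? The forecaster reasoned that the compact oxygen of the phenoxide would hold tightly to the substrate before attack. That tight hold should inflate the barrier of the phenoxide member. Thiophenolate was thought to be less basic and to bind more weakly. Its large and polarisable sulfur should begin bonding to carbon from a longer distance with less reorganisation. The forecaster expected the thiophenolate barrier to be the lower of the two. It expected the gap to stay small because the two driving forces should be similar.

On conventions, the zero is the complex of both partners, with gas-phase electronic energy, unless noted. The coordinates and energies were obtained with OrbMol v2, a neural network potential. The blind forecast that the thiophenolate member would have the lower barrier holds: the barrier for the thiophenolate member, 17.2 kcal/mol, is lower than that for the phenoxide member, 22.3 kcal/mol. On the size of that gap, the blind guess of 3.0 kcal/mol for the gap by which the thiophenolate member would lie below the other, ended up 2.1 kcal/mol too small. Stated member against member, the barrier of the thiophenolate member lies 5.1 kcal/mol below that of the phenoxide member. A single starting conformer lies behind the barrier.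

Now each transition state, bond by bond. The attacking atom is what changed. The forming bond comes up for inspection. How long is it in each member? The saddle points have a C8-O6 separation of 1.81 Å at the transition state of the phenoxide member and C8-S6 measuring 2.22 Å at the transition state of the thiophenolate member. The breaking bond is the other one to ask about. For the leaving chlorine, C8-Cl2 at the transition state of the phenoxide member, 1.80 Å, and that bond at the transition state of the thiophenolate member, 1.82 Å, are about the same. Last comes the energy of the whole step, and the reaction energy from start to end of the path, where the products remain together as one complex for the phenoxide member, -17.6 kcal/mol, and that for the thiophenolate member, -17.8 kcal/mol, are about the same. The potential was fitted to ωB97M-V with def2-TZVPD. To agree with DFT on similar steps, the energy of the saddle point was lowered by three tenths of a kcal/mol.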